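`C/[C:6]([CH3:3])=[CH:5]/[CH-:8][N+:9]#[C:7]c1cccc([N+](=O)[O-])c1`

A: H3-C3 has to break and H3-C7 has to form. Drawn out, the step is `C/[C:6]([CH3:3])=[CH:5]/[CH-:8][N+:9]#[C:7]c1cccc([N+](=O)[O-])c1>>C[C:6](=[CH2:3])/[CH:5]=[CH:8]\[N:9]=[CH:7]\c1cccc([N+](=O)[O-])c1`

B: Where does H3 sit on each side?

A: On the left H3 is on C3, one of the two methyl carbons on C6. On the right the former H3 is on C7, which is bonded to N9 and carries the aryl ring. That ring bears a nitro group in the meta position on both sides.

B: Which atoms lie on the chain between C3 and C7?

A: Running from C3, the chain goes through C6, C5, C8 and N9 to C7, six atoms counted with both ends.

B: Name the step.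

A: The step drawn here, read from left to right, is a [1,6] shift of hydrogen from a methyl group, cis to the dipole on the far carbon of the vinyl group, to the nitrile carbon of a C-vinyl nitrile ylide, giving a 2-azatriene.

B: What else differs between the two drawings?

A: C3-C6 rises to a double bond, C6-C5 drops to a single bond, C5-C8 rises to a double bond and C7-N9 drops from a triple to a double bond. On the left C8 carries a negative formal charge and N9 a positive one. On the right both atoms are neutral.

B: Then we need numbers.

A: Here the level is B3LYP-D3(BJ)/def2-SVP in the gas phase, energies are told in electronic energy and a barrier is measured from the minimum at the reactant end of the path, save where something else is named. Bond orders are Wiberg bond orders in the IAO basis.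

B: Start with H3 between C3 and C7. How long are H3-C7 and H3-C3 on the climb?

A: In the calculation, 25% into the stretch of the path in which the bonds change, the electronic energy at B3LYP-D3(BJ)/def2-SVP in the gas phase stands at 5.9 kcal/mol above the minimum at the reactant end of the path; H3-C7 is 1.90 Å long (bond order 0.09), H3-C3 is 1.12 Å long (0.86).

B: Where does the transition state lie?

A: The transition state lies at 61% of the stretch of the path in which the bonds change.

B: How high does it stand?

A: That saddle point carries a 10.1 kcal/mol barrier above the minimum at the reactant end of the path, in electronic energy at B3LYP-D3(BJ)/def2-SVP in the gas phase. The same saddle point carries a 13.6 kcal/mol barrier above the minimum at the reactant end of the path, in electronic energy at ωB97M-V/def2-TZVP//B3LYP-D3(BJ)/def2-SVP in the gas phase.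

B: How far have the two bonds to H3 changed there?

A: The two forming and breaking bonds have made 42% of their change in bond order at the transition state, on average: by that measure (under 40% early, over 60% late) it is central; where it lies on the way, in per cent of the stretch, is another measure. Along the path the bonds change in one stage.

B: Back to H3-C7 and H3-C3 once more. What do they look like on the descent?

A: 74% into the stretch of the path in which the bonds change, the electronic energy at B3LYP-D3(BJ)/def2-SVP in the gas phase stands at 4.1 kcal/mol above the minimum at the reactant end of the path; H3-C7 is 1.18 Å long (bond order 0.71), H3-C3 is 1.58 Å long (0.21). The point at 74% of that stretch is not the path's end: its energy stands 23.3 kcal/mol above the minimum at the product end of the path. The step comes out with a -19.2 kcal/mol reaction energy between the minima at the two ends of the path, in electronic energy at B3LYP-D3(BJ)/def2-SVP in the gas phase.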